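Take only what is drawn: `CC(C)/[CH:7]=[S+:3]/[O-:2].C[C:8](C)=[CH:6]CC#N>>CC(C)[C@@H:7]1[S:3][O:2][C@H:6](CC#N)[C:8]1(C)C`. C7 carries an isopropyl group and one hydrogen and stands doubly bonded to S3, and S3 carries O2; the formal charges sit on S3, positive, and O2, negative. On the other partner, C8 bears two methyl groups and C6 bears a hydrogen and the cyanomethyl group. C7-C8 forms and O2-C6 forms, and C7-S3 and C8-C6 each drop to a single bond, so a five-membered ring closes through C7, S3, O2, C6 and C8. As drawn, from left to right, this step is a 1,3-dipolar cycloaddition of a sulfine (a thiocarbonyl oxide) to an alkene. The transition state is endo with respect to the cyanomethyl group.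

What has to be known before anyone quotes a barrier for this step? Which kind of energy is meant, and from which zero is it counted? One convention comes first: energies are given in electronic energy at ωB97M-V/def2-TZVP//B3LYP-D3(BJ)/def2-SVP in the gas phase, unless something else is named, and a barrier is counted from the separated molecules. On that footing the calculation gives a 20.1 kcal/mol barrier in electronic energy above the separated molecules at ωB97M-V/def2-TZVP//B3LYP-D3(BJ)/def2-SVP in the gas phase.

What does zero-point energy do to that number? The step now has a 21.8 kcal/mol barrier in electronic energy with zero-point energy above the separated molecules at ωB97M-V/def2-TZVP//B3LYP-D3(BJ)/def2-SVP in the gas phase. The enthalpy count brings a 20.9 kcal/mol barrier in enthalpy above the separated molecules at ωB97M-V/def2-TZVP//B3LYP-D3(BJ)/def2-SVP in the gas phase. And the free energy? Here the saddle point stands at a 36.4 kcal/mol barrier in free energy (harmonic, 1 atm) above the separated molecules at ωB97M-V/def2-TZVP//B3LYP-D3(BJ)/def2-SVP in the gas phase. What of the low modes? Their treatment after Grimme yields a 36.6 kcal/mol barrier in free energy (low modes after Grimme, 1 atm) above the separated molecules at ωB97M-V/def2-TZVP//B3LYP-D3(BJ)/def2-SVP in the gas phase.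

Which standard state is meant is a further question. For dissolved species the standard state of a free energy is the fixed concentration assigned to every species, in place of a fixed gas pressure. With that reference the same saddle point carries a 34.5 kcal/mol barrier in free energy (harmonic, 1 M) above the separated molecules at ωB97M-V/def2-TZVP//B3LYP-D3(BJ)/def2-SVP in the gas phase. Its counterpart with the Grimme treatment is a 34.7 kcal/mol barrier in free energy (low modes after Grimme, 1 M) above the separated molecules at ωB97M-V/def2-TZVP//B3LYP-D3(BJ)/def2-SVP in the gas phase.

Every number so far starts from the separated molecules; is that the right zero? The two partners also form a complex, and the count from there gives a 24.8 kcal/mol barrier in electronic energy above the complex of the two partners at ωB97M-V/def2-TZVP//B3LYP-D3(BJ)/def2-SVP in the gas phase. In free energy the same zero yields a 30.3 kcal/mol barrier in free energy (harmonic, 1 atm) above the complex of the two partners at ωB97M-V/def2-TZVP//B3LYP-D3(BJ)/def2-SVP in the gas phase. How far apart do the two zeros lie? Counted from the complex of the two partners the barrier in electronic energy at B3LYP-D3(BJ)/def2-SVP in the gas phase is 7.9 kcal/mol higher than counted from the separated molecules. One caution: in a basis of this size each partner borrows the other's basis functions once the two are close, which lowers the complex and the transition state by a few kcal/mol against the separated molecules (basis-set superposition).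

Where does the step lead? The step has a reaction energy in electronic energy between the minima at the two ends of the path at B3LYP-D3(BJ)/def2-SVP in the gas phase that comes to -33.1 kcal/mol. It also has a reaction energy in electronic energy between the minima at the two ends of the path at ωB97M-V/def2-TZVP//B3LYP-D3(BJ)/def2-SVP in the gas phase that comes to -27.7 kcal/mol.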